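Step to keep in my head: `c1cncc(C2CC[C:8](=[O+:5][O-:7])[CH2:2]C2)c1>>c1cncc([C@H]2CC[C:8]([O:5][OH:7])=[CH:2]C2)c1`. Left side first. C8 is a ring carbon, double-bonded to O5, and O5 carries a formal plus charge. O7 hangs on O5 as the end oxygen, with a formal minus charge. The carbocycle has six members. C2 is the ring methylene right next to C8, and H2 is one of its hydrogens. A pyridyl group stands on the ring carbon opposite C8. On the right side, the former H2 stands on O7, the chain C8, O5, O7 carries no formal charges, and C2 and C8 share a double bond. So the C2-H2 bond breaks and the O7-H2 bond forms. C2-C8 rises to a double bond and C8-O5 drops to a single bond. As drawn, from left to right, this step is a 1,4-shift of a hydrogen from the syn alkyl group of a carbonyl oxide to its end oxygen.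

The saddle point and the minima on both sides were optimised at B3LYP-D3(BJ)/def2-SVP, and every other level here is a single point on those geometries. Open questions: how high is the barrier at each level for this one saddle point, what reaction energy does each level give, and which way and how far does each barrier sit from the value at the geometry's own level? Unless the sentence names something else, read every energy as electronic energy at B3LYP-D3(BJ)/def2-SVP in the gas phase and every barrier as measured from the minimum at the reactant end of the path.

Start with the geometry's own level, which has a 15.1 kcal/mol barrier above the minimum at the reactant end of the path, in electronic energy at B3LYP-D3(BJ)/def2-SVP in the gas phase. Staying with that functional and changing the basis set brings a 17.6 kcal/mol barrier above the minimum at the reactant end of the path, in electronic energy at B3LYP-D3(BJ)/6-31G(d)//B3LYP-D3(BJ)/def2-SVP in the gas phase. The next functional opens with a 13.2 kcal/mol barrier above the minimum at the reactant end of the path, in electronic energy at PBE0-D3(BJ)/def2-SVP//B3LYP-D3(BJ)/def2-SVP in the gas phase. Its second basis set gives a 14.4 kcal/mol barrier above the minimum at the reactant end of the path, in electronic energy at PBE0-D3(BJ)/def2-TZVP//B3LYP-D3(BJ)/def2-SVP in the gas phase. The third functional comes in with a 14.9 kcal/mol barrier above the minimum at the reactant end of the path, in electronic energy at ωB97X-D/def2-SVP//B3LYP-D3(BJ)/def2-SVP in the gas phase. Its second basis set closes the line with a 16.7 kcal/mol barrier above the minimum at the reactant end of the path, in electronic energy at ωB97X-D/def2-TZVP//B3LYP-D3(BJ)/def2-SVP in the gas phase.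

Now the reaction energies, in the same order. The geometry's own level has a reaction energy of -18.9 kcal/mol between the minima at the two ends of the path, in electronic energy at B3LYP-D3(BJ)/def2-SVP in the gas phase. The other basis set with that functional brings a reaction energy of -15.3 kcal/mol between the minima at the two ends of the path, in electronic energy at B3LYP-D3(BJ)/6-31G(d)//B3LYP-D3(BJ)/def2-SVP in the gas phase. The next functional gives a reaction energy of -19.5 kcal/mol between the minima at the two ends of the path, in electronic energy at PBE0-D3(BJ)/def2-SVP//B3LYP-D3(BJ)/def2-SVP in the gas phase. With its second basis set the calculation has a reaction energy of -18.4 kcal/mol between the minima at the two ends of the path, in electronic energy at PBE0-D3(BJ)/def2-TZVP//B3LYP-D3(BJ)/def2-SVP in the gas phase. The third functional gives a reaction energy of -20.3 kcal/mol between the minima at the two ends of the path, in electronic energy at ωB97X-D/def2-SVP//B3LYP-D3(BJ)/def2-SVP in the gas phase. Its second basis set ends the line with a reaction energy of -18.7 kcal/mol between the minima at the two ends of the path, in electronic energy at ωB97X-D/def2-TZVP//B3LYP-D3(BJ)/def2-SVP in the gas phase.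

Back to the barriers, each set against the geometry's own level. Opening functional, other basis set: with B3LYP-D3(BJ)/def2-SVP as the reference, B3LYP-D3(BJ)/6-31G(d)//B3LYP-D3(BJ)/def2-SVP gives a barrier, counted from the minimum at the reactant end of the path, that is 2.5 kcal/mol higher, in electronic energy in the gas phase. On to the next functional: with B3LYP-D3(BJ)/def2-SVP as the reference, PBE0-D3(BJ)/def2-SVP//B3LYP-D3(BJ)/def2-SVP gives a barrier, counted from the minimum at the reactant end of the path, that is 1.9 kcal/mol lower, in electronic energy in the gas phase. Its second basis set: with B3LYP-D3(BJ)/def2-SVP as the reference, PBE0-D3(BJ)/def2-TZVP//B3LYP-D3(BJ)/def2-SVP moves the barrier, counted from the minimum at the reactant end of the path, by no more than 0.7 kcal/mol, in electronic energy in the gas phase: the two values count as about the same. Third functional: with B3LYP-D3(BJ)/def2-SVP as the reference, ωB97X-D/def2-SVP//B3LYP-D3(BJ)/def2-SVP moves the barrier, counted from the minimum at the reactant end of the path, by no more than 0.2 kcal/mol, in electronic energy in the gas phase: the two values count as about the same. And its second basis set: with B3LYP-D3(BJ)/def2-SVP as the reference, ωB97X-D/def2-TZVP//B3LYP-D3(BJ)/def2-SVP gives a barrier, counted from the minimum at the reactant end of the path, that is 1.6 kcal/mol higher, in electronic energy in the gas phase.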